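`[CH:5]#[N+:1][CH2-:3].O=[N+]([O-])c1ccc([C:8]#[CH:7])cc1`

The bonds we have to make are C5-C7 and C3-C8, and none has to be broken outright; we read this off the reaction on the board, `[CH:5]#[N+:1][CH2-:3].O=[N+]([O-])c1ccc([C:8]#[CH:7])cc1>>O=[N+]([O-])c1ccc([C:8]2=[CH:7][CH:5]=[N:1][CH2:3]2)cc1`.

Let us walk along the structures. On the left, `[CH:5]#[N+:1][CH2-:3]` has a terminal carbon, C5, triply bonded to N1, which carries the formal positive charge. N1 is joined on its other side to C3, the methylene end, which carries the formal negative charge. The partner, `[CH:7]#[C:8]c1ccc([N+](=O)[O-])cc1`, has a terminal alkyne: C7 bears the hydrogen, and C8 bears the benzene ring with the nitro group across from it. C7-C8 and N1-C5 are each drawn triple on the left and double on the right. On the right, C8, C7, C5, N1 and C3 make up a ring of five atoms, with the aryl group still on C8.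

The step drawn here, read from left to right, is a 1,3-dipolar cycloaddition of a nitrile ylide to an alkyne.

We locate the saddle point and the minima on both sides at B3LYP-D3(BJ)/def2-SVP, and every other level is a single point on those geometries. How high is the saddle point? And how far does that number differ from level to level?

We need a convention here: energies are given in electronic energy at B3LYP-D3(BJ)/def2-SVP in the gas phase and a barrier is counted from the separated molecules, unless something else is named. The geometry's own level yields a barrier that comes to 3.3 kcal/mol in electronic energy above the separated molecules at B3LYP-D3(BJ)/def2-SVP in the gas phase.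

There are four single points to go through. The list opens with a barrier that comes to 7.5 kcal/mol in electronic energy above the separated molecules at B3LYP/6-31G(d)//B3LYP-D3(BJ)/def2-SVP in the gas phase. With another basis set, we write down a barrier that comes to 8.9 kcal/mol in electronic energy above the separated molecules at B3LYP/def2-SVP//B3LYP-D3(BJ)/def2-SVP in the gas phase. The third single point delivers a barrier that comes to 6.9 kcal/mol in electronic energy above the separated molecules at M06-2X/def2-TZVP//B3LYP-D3(BJ)/def2-SVP in the gas phase. The fourth delivers a barrier that comes to 7.3 kcal/mol in electronic energy above the separated molecules at ωB97M-V/def2-TZVP//B3LYP-D3(BJ)/def2-SVP in the gas phase.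

Now the other end of the path: what separates the two sides of the drawn equation? The geometry's own level yields a reaction energy that comes to -93.8 kcal/mol in electronic energy between the separate, relaxed molecules of the two sides at B3LYP-D3(BJ)/def2-SVP in the gas phase. The single points, in the same sequence, open with a reaction energy that comes to -91.6 kcal/mol in electronic energy between the separate, relaxed molecules of the two sides at B3LYP/6-31G(d)//B3LYP-D3(BJ)/def2-SVP in the gas phase. Next on the board stands a reaction energy that comes to -87.8 kcal/mol in electronic energy between the separate, relaxed molecules of the two sides at B3LYP/def2-SVP//B3LYP-D3(BJ)/def2-SVP in the gas phase. The third entry is a reaction energy that comes to -92.0 kcal/mol in electronic energy between the separate, relaxed molecules of the two sides at M06-2X/def2-TZVP//B3LYP-D3(BJ)/def2-SVP in the gas phase. The fourth is a reaction energy that comes to -96.1 kcal/mol in electronic energy between the separate, relaxed molecules of the two sides at ωB97M-V/def2-TZVP//B3LYP-D3(BJ)/def2-SVP in the gas phase.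

Back to the barrier, and to the gap between each level and the geometry's own. We start at the top of our list: set against B3LYP-D3(BJ)/def2-SVP, B3LYP/6-31G(d)//B3LYP-D3(BJ)/def2-SVP raises the barrier, counted from the separated molecules, by 4.2 kcal/mol; both barriers are in electronic energy in the gas phase. What does the dispersion term do to the barrier? Here is its share: at B3LYP-D3(BJ)/def2-SVP, in electronic energy, the D3(BJ) dispersion term lowers the barrier, counted from the separated molecules, by 5.6 kcal/mol. We move on to the third single point: set against B3LYP-D3(BJ)/def2-SVP, M06-2X/def2-TZVP//B3LYP-D3(BJ)/def2-SVP raises the barrier, counted from the separated molecules, by 3.6 kcal/mol; both barriers are in electronic energy in the gas phase. That leaves the fourth: set against B3LYP-D3(BJ)/def2-SVP, ωB97M-V/def2-TZVP//B3LYP-D3(BJ)/def2-SVP raises the barrier, counted from the separated molecules, by 4.0 kcal/mol; both barriers are in electronic energy in the gas phase.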